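`Br[C:7]#[N+:3][O-:4].c1coc([C:6]#[N:1])n1>>Br[c:7]1[n:3][o:4][c:6](-c2ncco2)[n:1]1`

`[CH:7]#[N+:3][O-:4].c1coc([C:6]#[N:1])n1>>c1coc(-[c:6]2[o:4][n:3][cH:7][n:1]2)n1`

One class holds both reactions shown: taken from left to right as drawn, either one is a 1,3-dipolar cycloaddition of a nitrile oxide to a cyano group.

Notes to self: the reacting atoms carry the same labels in both reactions, and the left-hand partner holding C6 and N1 is the same molecule in both, an oxazole with a cyano group, C6 triple-bonded to N1, on the ring carbon between the ring oxygen and the ring nitrogen. Beside it on the left-hand side stands a nitrile oxide, the chain C7, N3, O4, with a triple bond C7-N3, a formal plus on N3 and a formal minus on O4. The right-hand side of each reaction is one neutral molecule: a new five-membered ring of C7, N3, O4, C6 and N1, with the oxazole attached at C6. New bonds: C7-N1 and O4-C6, the same two in both reactions. The triple bonds C7-N3 and N1-C6 are gone; those atom pairs remain joined, as ring bonds. The one group changed is the substituent on C7: bromine in the bromo member, hydrogen in the hydrogen member. On the left-hand side it is on the nitrile oxide carbon; on the right-hand side it is on the ring carbon between N3 and N1. C7 is itself an atom whose bonds change, in both members.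

The level B3LYP-D3(BJ)/def2-SVP and electronic energy are common to the four reaction energies; either member's reaction energy is a difference between the separate, relaxed molecules of the two sides: right-hand side less left-hand side; structures are not part of the comparison: reactants and products are the gas-phase ones in both media; a difference of 1.0 kcal/mol or less is too close to call; above that, the lower reaction energy is the more negative or less positive one.

In the gas phase the reaction energy of the bromo member is -61.5 kcal/mol and that of the hydrogen member -57.0 kcal/mol, so that the bromo member lies 4.5 kcal/mol lower.

In a conductor-like polarizable continuum model of toluene the bromo member shows a reaction energy of -60.5 kcal/mol, the hydrogen member one of -55.9 kcal/mol; the difference comes to 4.6 kcal/mol, and the lower value belongs to the bromo member.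

Subtracting the bromo member's reaction energy from the hydrogen member's gives the energy of a formal exchange: the hydrogen member's reaction forwards, the bromo member's backwards.

The step from the gas phase to the conductor-like model of toluene changes the reaction energy of the bromo member by +1.0 kcal/mol and that of the hydrogen member by +1.1 kcal/mol; the difference reads +4.5 kcal/mol in the gas phase and +4.6 kcal/mol in the conductor-like model of toluene and so changes by 0.1 kcal/mol.

From 45 reactions of this class 60 pairs were formed and counted: the median shift of a reaction energy is 1.9 kcal/mol in size, the median change of a difference 0.4 kcal/mol; eight in ten differences change by 0.6 kcal/mol or less; 39 pairs can be ranked in the gas phase, and in the conductor-like model of toluene the ranking is unchanged in 37, reversed in none and lost, as too close, in 2; the pairs counted for the class include this pair.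

If a pair is a new one of this class, take the difference in the conductor-like model of toluene to be its value in the gas phase: within 0.6 kcal/mol of that value eight times out of ten; in 37 of the 39 ranked pairs the lower member stays the same; for a single reaction energy the median shift is 1.9 kcal/mol: at least twice a difference's 0.4 kcal/mol; the accuracy of the continuum model is not what these counts test.

In this pair the difference changes by 0.1 kcal/mol, within the rule's 0.6 kcal/mol; in the gas phase as in the conductor-like model of toluene, the lower reaction energy belongs to the bromo member.

How often such an estimate holds was counted on some computed cases of the class; for further cases it may hold less often.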